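`[CH:7]#[N+:4][NH-:6].C1C[C:3](=[O:2])CCO1`

We begin with the ring of atoms in which the bonds change, a ring of five at the saddle point: C7, N4 and N6 from one molecule, C3 and O2 from the other. On the board we have `[CH:7]#[N+:4][NH-:6].C1C[C:3](=[O:2])CCO1>>C1C[C:3]2(CCO1)[NH:6][N:4]=[CH:7][O:2]2`. The step drawn here, read from left to right, is a 1,3-dipolar cycloaddition of a nitrile imine to a carbonyl group.

Let us read the left side. In `[CH:7]#[N+:4][NH-:6]`, C7 is triply bonded to N4, and N4 is joined to N6; N4 carries a formal plus charge and N6 a formal minus charge. In `[O:2]=[C:3]1CCOCC1`, a six-membered ring holds one ring oxygen, and C3 is the carbonyl carbon, doubly bonded to O2. Two bonds form, C7-O2 and N6-C3. O2-C3 drops to a single bond. The drawing has C7-N4 triple on the left and double on the right. On the right, C3 carries both O2 and N6 and still belongs to the six-membered ring.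

The saddle point and the minima on both sides are optimised at B3LYP-D3(BJ)/def2-SVP, and each other level is a single point on those structures. How high is the barrier, and how far does the number differ from level to level? Barriers are counted from the separated molecules; unless something else is named they are given in electronic energy, in the gas phase, at B3LYP-D3(BJ)/def2-SVP. We start from a 7.4 kcal/mol barrier in electronic energy above the separated molecules at B3LYP-D3(BJ)/def2-SVP in the gas phase. Next on the board comes a 6.8 kcal/mol barrier in electronic energy above the separated molecules at B3LYP-D3(BJ)/6-31G(d)//B3LYP-D3(BJ)/def2-SVP in the gas phase. A further single point brings a 10.9 kcal/mol barrier in electronic energy above the separated molecules at M06-2X/def2-TZVP//B3LYP-D3(BJ)/def2-SVP in the gas phase. The last one yields a 12.4 kcal/mol barrier in electronic energy above the separated molecules at ωB97X-D/def2-TZVP//B3LYP-D3(BJ)/def2-SVP in the gas phase.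

What separates the two sides of the step at each level? We write down a -50.9 kcal/mol reaction energy in electronic energy between the separate, relaxed molecules of the two sides at B3LYP-D3(BJ)/def2-SVP in the gas phase. Beneath it goes a -52.4 kcal/mol reaction energy in electronic energy between the separate, relaxed molecules of the two sides at B3LYP-D3(BJ)/6-31G(d)//B3LYP-D3(BJ)/def2-SVP in the gas phase. The next line holds a -55.2 kcal/mol reaction energy in electronic energy between the separate, relaxed molecules of the two sides at M06-2X/def2-TZVP//B3LYP-D3(BJ)/def2-SVP in the gas phase. We close the column with a -52.8 kcal/mol reaction energy in electronic energy between the separate, relaxed molecules of the two sides at ωB97X-D/def2-TZVP//B3LYP-D3(BJ)/def2-SVP in the gas phase.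

Now we return to the barriers and set each single point against the level at which the geometry was found. In electronic energy in the gas phase, the change from B3LYP-D3(BJ)/def2-SVP to B3LYP-D3(BJ)/6-31G(d)//B3LYP-D3(BJ)/def2-SVP moves the barrier, counted from the separated molecules, by 0.6 kcal/mol, which counts as about the same. Taking the next single point, in electronic energy in the gas phase, the change from B3LYP-D3(BJ)/def2-SVP to M06-2X/def2-TZVP//B3LYP-D3(BJ)/def2-SVP raises the barrier, counted from the separated molecules, by 3.5 kcal/mol. And for the last of them, in electronic energy in the gas phase, the change from B3LYP-D3(BJ)/def2-SVP to ωB97X-D/def2-TZVP//B3LYP-D3(BJ)/def2-SVP raises the barrier, counted from the separated molecules, by 5.0 kcal/mol.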